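`[CH:8]#[N+:3][O-:4].C[C:6](C(F)(F)F)=[O:5]>>C[C@@:6]1(C(F)(F)F)[O:4][N:3]=[CH:8][O:5]1`

`C=C[C:8]#[N+:3][O-:4].C[C:6](C(F)(F)F)=[O:5]>>C=C[C:8]1=[N:3][O:4][C@:6](C)(C(F)(F)F)[O:5]1`

The pair shown is made of two reactions of a single class: each time, from left to right as drawn, a 1,3-dipolar cycloaddition of a nitrile oxide to a carbonyl group.

In the hydrogen member and the vinyl member alike, the same ketone stands on the left-hand side, its carbonyl carbon C6 double-bonded to O5 and carrying a methyl group and a trifluoromethyl group. Its partner is a nitrile oxide, the chain C8, N3, O4, with a triple bond C8-N3, a formal positive charge on N3 and a formal negative charge on O4. The right-hand side of each reaction is a single molecule, a five-membered ring running C6, O4, N3, C8, O5, and it carries no formal charges. It has two bonds that the left-hand side lacks, both joining one partner to the other: C8-O5 and O4-C6. No pair of bonded atoms is parted. C8-N3 is a double bond on the right-hand side, and O5-C6 drops to a single bond. The group that is changed stands on C8: a hydrogen atom in the hydrogen member, a vinyl group in the vinyl member. C8 is itself an atom whose bonds change, so on each side the group stands directly on such an atom: on the left-hand side on the carbon end of the nitrile oxide, on the right-hand side on the ring carbon between N3 and O5.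

Only the level changes; the reaction energies stay electronic and in the gas phase; lower means more negative or less positive, and a lower member is named only where the two differ by more than 1.0 kcal/mol; right-hand side less left-hand side, taken between the separate, relaxed molecules of the two sides: that is either member's reaction energy; the four numbers rest on the structures optimised at B3LYP-D3(BJ)/def2-SVP. At B3LYP-D3(BJ)/def2-SVP the hydrogen member shows a reaction energy of -34.8 kcal/mol, the vinyl member one of -37.0 kcal/mol, so that the vinyl member lies 2.2 kcal/mol lower. At B3LYP-D3(BJ)/def2-TZVP the reaction energy of the hydrogen member is -30.6 kcal/mol and that of the vinyl member -31.9 kcal/mol: the vinyl member is lower in reaction energy by 1.3 kcal/mol. Run the vinyl member's reaction forwards and the hydrogen member's backwards, on paper: the energy of that exchange is the vinyl member's reaction energy less the hydrogen member's. Putting B3LYP-D3(BJ)/def2-TZVP in place of B3LYP-D3(BJ)/def2-SVP shifts the hydrogen member's reaction energy by +4.2 kcal/mol and the vinyl member's by +5.1 kcal/mol; that takes the difference from -2.2 kcal/mol to -1.3 kcal/mol: a change of 0.9 kcal/mol. For 42 counted pairs from 42 reactions of the class, signs aside, the median is 3.7 kcal/mol for a reaction energy's shift and 0.5 kcal/mol for a difference's change, and 0.8 kcal/mol bounds the change in eight pairs out of ten; for the 40 pairs that can be ranked at B3LYP-D3(BJ)/def2-SVP, the ranking at B3LYP-D3(BJ)/def2-TZVP is the same in 35, reversed in none and too close to call in 5; this pair is one of the pairs counted for the class. In the case of one more pair from this class, take the difference at B3LYP-D3(BJ)/def2-TZVP to be its value at B3LYP-D3(BJ)/def2-SVP: within 0.8 kcal/mol of that value eight times out of ten; of the 40 ranked pairs the ranking survives in 35; one reaction energy alone shifts by 3.7 kcal/mol in the median, at least double the 0.5 kcal/mol of a difference; whether either level is right in itself, these counts do not say. For this pair the rule is off by 0.9 kcal/mol, a miss outside the 0.8 kcal/mol that covers eight pairs in ten; and the vinyl member keeps the lower reaction energy from B3LYP-D3(BJ)/def2-SVP to B3LYP-D3(BJ)/def2-TZVP.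

How often such an estimate holds was counted on some computed cases of the class; for further cases it may hold less often.

With the geometries unchanged, a better level, ωB97M-V/def2-TZVP, gives reaction energies of -41.4 kcal/mol for the hydrogen member and -44.3 kcal/mol for the vinyl member.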